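`COC(=O)C[C:7]1=[CH:5][C@H:2]([B:4]2OCCO2)[CH:9]=[CH:8]1`

I have to make B4-C9 and break B4-C2, and the step is `COC(=O)C[C:7]1=[CH:5][C@H:2]([B:4]2OCCO2)[CH:9]=[CH:8]1>>COC(=O)C[C:7]1=[CH:8][C@@H:9]([B:4]2OCCO2)[CH:2]=[CH:5]1`. As drawn, from left to right, this step is a [1,5]-sigmatropic shift of a boryl group around a cyclopentadiene ring. The two sides of this step are mirror images of one molecule, which a drawing without stereo marks does not show: the step is degenerate.

I start with the ring. It has five atoms as drawn: C2, C5, C7, C8 and C9. C2 holds the boryl group on the left side, and C9 holds it on the right. C7 holds the methylene that leads to the ester group on both sides. The double bonds have to move as well. C2-C5 rises to a double bond. C8-C7 rises to a double bond. C9-C8 drops to a single bond. C7-C5 drops to a single bond.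

Now the energies. The saddle point and the minima on both sides were optimised at B3LYP-D3(BJ)/def2-SVP in the gas phase, and every other level is a single point on those structures. How high is the barrier at the geometry's own level? What does each other level give? How far does each one stand from the geometry's own level?

Here the level is B3LYP-D3(BJ)/def2-SVP in the gas phase, energies are told in electronic energy and a barrier is measured from the reactant at its lowest located minimum, save where something else is named. The climb comes out as a barrier of 11.8 kcal/mol in electronic energy above the reactant at its lowest located minimum at B3LYP-D3(BJ)/def2-SVP in the gas phase. I take the other levels one by one. I begin with a barrier of 13.9 kcal/mol in electronic energy above the reactant at its lowest located minimum at B3LYP/def2-SVP//B3LYP-D3(BJ)/def2-SVP in the gas phase. Then I have a barrier of 11.4 kcal/mol in electronic energy above the reactant at its lowest located minimum at ωB97X-D/def2-SVP//B3LYP-D3(BJ)/def2-SVP in the gas phase. Next I note a barrier of 13.4 kcal/mol in electronic energy above the reactant at its lowest located minimum at ωB97X-D/def2-TZVP//B3LYP-D3(BJ)/def2-SVP in the gas phase. I close this list with a barrier of 13.5 kcal/mol in electronic energy above the reactant at its lowest located minimum at ωB97X-D/6-311+G(d,p)//B3LYP-D3(BJ)/def2-SVP in the gas phase.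

What about the two ends of the step? I start from a reaction energy of 0.0 kcal/mol in electronic energy between the reactant and the product, each at its lowest located minimum at B3LYP-D3(BJ)/def2-SVP in the gas phase. I write down a reaction energy of 0.0 kcal/mol in electronic energy between the reactant and the product, each at its lowest located minimum at B3LYP/def2-SVP//B3LYP-D3(BJ)/def2-SVP in the gas phase. Then I have a reaction energy of 0.0 kcal/mol in electronic energy between the reactant and the product, each at its lowest located minimum at ωB97X-D/def2-SVP//B3LYP-D3(BJ)/def2-SVP in the gas phase. Next I note a reaction energy of 0.0 kcal/mol in electronic energy between the reactant and the product, each at its lowest located minimum at ωB97X-D/def2-TZVP//B3LYP-D3(BJ)/def2-SVP in the gas phase. I end this list with a reaction energy of 0.0 kcal/mol in electronic energy between the reactant and the product, each at its lowest located minimum at ωB97X-D/6-311+G(d,p)//B3LYP-D3(BJ)/def2-SVP in the gas phase.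

Back to the barrier, and to the third question. I keep the order I used above. Going from B3LYP-D3(BJ)/def2-SVP to B3LYP/def2-SVP//B3LYP-D3(BJ)/def2-SVP, in electronic energy in the gas phase, raises the barrier, counted from the reactant at its lowest located minimum, by 2.1 kcal/mol. Next, going from B3LYP-D3(BJ)/def2-SVP to ωB97X-D/def2-SVP//B3LYP-D3(BJ)/def2-SVP, in electronic energy in the gas phase, moves the barrier, counted from the reactant at its lowest located minimum, by 0.4 kcal/mol: the two values count as about the same. Then, going from B3LYP-D3(BJ)/def2-SVP to ωB97X-D/def2-TZVP//B3LYP-D3(BJ)/def2-SVP, in electronic energy in the gas phase, raises the barrier, counted from the reactant at its lowest located minimum, by 1.6 kcal/mol. And to finish, going from B3LYP-D3(BJ)/def2-SVP to ωB97X-D/6-311+G(d,p)//B3LYP-D3(BJ)/def2-SVP, in electronic energy in the gas phase, raises the barrier, counted from the reactant at its lowest located minimum, by 1.7 kcal/mol.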